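A barrier is a difference between two points, so a careful reader asks which two points before trusting any figure. The drawing settles some things before any number arrives: `C[C:4]#[N+:1][CH2-:5].C/[N:2]=[CH:8]/CCC#N>>C[C:4]1=[N:1][CH2:5][N:2](C)[C@H:8]1CCC#N`. On the left, a methyl group sits on C4, N1 stands next to C4 with a formal positive charge, and C5 is a methylene end with a formal negative charge. In the other molecule a methyl group sits on N2, which is double-bonded to C8. C8 bears one hydrogen and a chain of two methylene groups that ends in a cyano group. None of the atoms of that chain carries a label, and the drawing changes no bond inside it. Two bonds form, C4-C8 and C5-N2, while C4-N1 drops from a triple to a double bond and C8-N2 drops to a single bond. As drawn, from left to right, this step is a 1,3-dipolar cycloaddition of a nitrile ylide to an imine.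

What has to be known now? How high is the saddle point between these structures? From which point is that height taken? Does the figure stay put when the same structures are treated at another level of theory? And where does the step end?

What follows is electronic energy at ωB97M-V/def2-TZVP on geometries from B3LYP-D3(BJ)/def2-SVP in the gas phase wherever nothing else is named, with each barrier counted from the separated molecules. The calculation finds a 5.3 kcal/mol barrier in electronic energy above the separated molecules at ωB97M-V/def2-TZVP//B3LYP-D3(BJ)/def2-SVP in the gas phase.

Is the separated pair the only sensible place to begin? The step also has an 11.3 kcal/mol barrier in electronic energy above the complex of the two partners at ωB97M-V/def2-TZVP//B3LYP-D3(BJ)/def2-SVP in the gas phase. How far apart do the two starting points lie? Counted from the complex of the two partners the barrier in electronic energy at B3LYP-D3(BJ)/def2-SVP in the gas phase is 7.3 kcal/mol higher than counted from the separated molecules. One caution: in a basis of this size each partner borrows the other's basis functions once the two are close, which lowers the complex and the transition state by a few kcal/mol against the separated molecules (basis-set superposition).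

That settles the question of the zero, and the sceptic turns to the method. What happens to the figure if the structures stay and the energy is taken another way? Keeping the structures of the saddle point and of the minima on both sides as B3LYP-D3(BJ)/def2-SVP gave them, the barrier in electronic energy above the separated molecules in the gas phase is 3.3 kcal/mol at B3LYP-D3(BJ)/def2-SVP, 3.2 kcal/mol at M06-2X/6-31G(d), 5.8 kcal/mol at M06-2X/def2-TZVP, 5.1 kcal/mol at ωB97X-D/6-311+G(d,p) and 5.3 kcal/mol at ωB97M-V/def2-TZVP. How large is each move away from the level that made the geometries? Take them in turn. Going from B3LYP-D3(BJ)/def2-SVP to M06-2X/6-31G(d)//B3LYP-D3(BJ)/def2-SVP, in electronic energy in the gas phase, moves the barrier, counted from the separated molecules, by 0.1 kcal/mol, which counts as about the same. Next, going from B3LYP-D3(BJ)/def2-SVP to M06-2X/def2-TZVP//B3LYP-D3(BJ)/def2-SVP, in electronic energy in the gas phase, raises the barrier, counted from the separated molecules, by 2.5 kcal/mol. And going from B3LYP-D3(BJ)/def2-SVP to ωB97X-D/6-311+G(d,p)//B3LYP-D3(BJ)/def2-SVP, in electronic energy in the gas phase, raises the barrier, counted from the separated molecules, by 1.8 kcal/mol.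

One doubt remains: what happens once a continuum surrounds the structures? Going from the gas phase to a conductor-like polarizable continuum model of toluene at B3LYP-D3(BJ)/def2-SVP, in electronic energy, raises the barrier, counted from the separated molecules, by 1.1 kcal/mol, and going from the gas phase to the SMD (solvation model based on density) continuum model of toluene at B3LYP-D3(BJ)/def2-SVP, in electronic energy, raises the barrier, counted from the separated molecules, by 1.7 kcal/mol. Next, going from the gas phase to a conductor-like polarizable continuum model of acetonitrile at B3LYP-D3(BJ)/def2-SVP, in electronic energy, raises the barrier, counted from the separated molecules, by 2.1 kcal/mol, and going from the gas phase to the SMD (solvation model based on density) continuum model of acetonitrile at B3LYP-D3(BJ)/def2-SVP, in electronic energy, raises the barrier, counted from the separated molecules, by 2.5 kcal/mol.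

Where does all this lead? The drawn product holds a five-membered ring. The path has a reaction energy in electronic energy between the minima at the two ends of the path at B3LYP-D3(BJ)/def2-SVP in the gas phase that comes to -54.8 kcal/mol. The step has a reaction energy in electronic energy between the minima at the two ends of the path at ωB97M-V/def2-TZVP//B3LYP-D3(BJ)/def2-SVP in the gas phase that comes to -62.3 kcal/mol.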